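A: In `C[n:9]1[n:5][n:2][c:6](-c2ccc(-c3ccccc3)cc2)[n:7]1>>C[N-:9][N+:7]#[C:6]c1ccc(-c2ccccc2)cc1.[N:5]#[N:2]` two bonds have to break, C6-N2 and N9-N5, and no new bond forms.

B: Two breaks in one ring. Which atoms does that ring have?

A: The reactant has a five-membered ring of four nitrogen atoms and one carbon atom. N9 carries the methyl group and is bonded to N5 and N7. N5 is bonded to N2, N2 to C6, and C6 to N7. C6 also carries the biphenyl group.

B: Then where do the two cuts fall?

A: On either side of the pair N5 and N2, so that pair leaves the ring as one molecule, dinitrogen. As drawn, N5-N2 is its triple bond.

B: And what stays behind?

A: A chain of three atoms, C6, N7 and N9, with the biphenyl group on C6 and the methyl group on N9. N7 is the one ring atom that keeps both of its ring neighbours; each of the other four keeps one.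

B: Is any atom of the biphenyl group involved?

A: No bond of the biphenyl group or the methyl group changes; the bonds that change all lie in the ring.

B: How is that chain drawn?

A: With C6-N7 as a triple bond and a single bond between N7 and N9. N7 bears a formal positive charge and N9 a formal negative charge, so the neutral ring gives a neutral molecule with two opposite formal charges, a nitrile imine.

B: So one reactant, two products, and C6 ends with a single neighbour from the old ring.

A: Yes, and N9 likewise ends with N7 alone.

B: How high is the saddle point on the way there?

A: Energies are electronic, at B3LYP-D3(BJ)/def2-SVP; the barrier is counted from the minimum at the reactant end of the path; each number in a solvent rests on single points at the gas-phase geometries and is set against the gas phase; 0.5 kcal/mol or less counts as about the same. The calculation finds a barrier of 43.9 kcal/mol in the gas phase for this loss of dinitrogen.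

B: With the conductor-like model, acetonitrile raises the barrier by 3.3 kcal/mol; toluene raises it by 1.9 kcal/mol.

A: With SMD, acetonitrile raises the barrier by 4.5 kcal/mol; toluene raises it by 2.8 kcal/mol.

B: Between the conductor-like model and SMD the barrier differs most for acetonitrile: by 1.2 kcal/mol, SMD's being the higher.

A: The charges are IAO charges.

B: The labelled atoms are the five ring atoms as drawn, N9, N5, N2, C6 and N7; C6-N2 and N9-N5 break at them, and C6-N7 and N5-N2 are the two bonds drawn triple in the products.

A: The labelled atoms bear 0.50 e less charge, whatever its sign, at the transition state than at the reactant end of the path.

B: Of every 100 steps computed alike whose labelled atoms bear over 0.10 e less charge, signs aside, at the transition state, acetonitrile in the conductor-like model lowers the barrier in 31, leaves it about the same in 36 and raises it in 33: this step is one of the 33 with the higher barrier; in SMD acetonitrile raises this step's barrier.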